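`CC(=O)[C:1](C)=[N+:2]=[N-:5].COC(=O)C[C:8]#[CH:6]>>COC(=O)C[C:8]1=[CH:6][N:5]=[N:2][C@:1]1(C)C(C)=O`

`CC(=O)[C:1](C)=[N+:2]=[N-:5].c1cc([C:8]#[CH:6])ccn1>>CC(=O)[C@@:1]1(C)[N:2]=[N:5][CH:6]=[C:8]1c1ccncc1`

Read from left to right, both reactions drawn here are of one class: each is a 1,3-dipolar cycloaddition of a diazo compound to an alkyne.

The single change between the two structures is the group on C8. The (methoxycarbonyl)methyl member has a methylene group there, which links C8 to a methyl ester; the 4-pyridyl member has a pyridine ring, attached through the ring carbon opposite the ring nitrogen. C8 is itself a reacting atom, so the changed group stands directly on an atom that takes on a new bond. Everything else in the drawing is common to both members. The diazo compound has a central carbon, C1, that bears a methyl group and an acetyl group and is doubly bonded to N2; N2 carries the formal positive charge, and the end nitrogen N5 carries the formal negative charge. The alkyne joins C8 to C6 by a triple bond, and C6 bears a hydrogen atom. Two bonds form, C1-C8 and N5-C6, and none breaks as drawn. C1-N2 drops to a single bond, and C8-C6 drops to a double bond. Each product is a five-membered ring of C1, N2, N5, C6 and C8, with a double bond between N2 and N5 and another between C6 and C8. In that ring, C1 is a saturated carbon that holds the methyl and acetyl groups, and C8 stands next to it with the changed group.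

Either member's barrier starts from the separated molecules; one set of geometries, from the gas phase, serves both media; the kind of energy and the level stay the same throughout: electronic energy, at B3LYP-D3(BJ)/def2-SVP; a gap is called only where it is larger than 1.0 kcal/mol.

The (methoxycarbonyl)methyl member comes to a barrier of 9.9 kcal/mol in the gas phase, the 4-pyridyl member to one of 12.0 kcal/mol: the (methoxycarbonyl)methyl member has the lower one, by 2.1 kcal/mol.

The (methoxycarbonyl)methyl member's barrier stands at 14.3 kcal/mol and the 4-pyridyl member's at 13.5 kcal/mol in a conductor-like polarizable continuum model of acetonitrile: 0.8 kcal/mol apart, and so too close to call.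

From the gas phase to the conductor-like model of acetonitrile the (methoxycarbonyl)methyl member's barrier moves by +4.4 kcal/mol and the 4-pyridyl member's by +1.5 kcal/mol; taken as the 4-pyridyl member's barrier less the (methoxycarbonyl)methyl member's, the gap is +2.1 kcal/mol in the gas phase and -0.8 kcal/mol in the conductor-like model of acetonitrile, a move of 2.9 kcal/mol.

Over 326 counted pairs, made of 312 reactions of this class, the same change of medium moves a barrier by 1.5 kcal/mol in the median and a pair's gap by 0.6 kcal/mol, sizes without sign; eight of ten gaps move by 1.4 kcal/mol or less; among the 225 pairs with a called gap in the gas phase the order is the same in the conductor-like model of acetonitrile for 203, the other way round for 1 and too close to call for 21; this pair is among those counted.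

As for a further pair of this class, the gap in the gas phase carries over to the conductor-like model of acetonitrile as it is, within 1.4 kcal/mol in eight cases of ten; the barriers themselves move at least twice as far: 1.5 kcal/mol in the median against 0.6 kcal/mol; these numbers are on the change of medium alone, not on how true the continuum model is.

This pair's gap moves by 2.9 kcal/mol, beyond the 1.4 kcal/mol that eight of ten keep; the pair's order, called in the gas phase, comes too close to call in the conductor-like model of acetonitrile.

How often such an estimate holds was counted on some computed cases of the class; for further cases it may hold less often.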